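`[H]/N=C(\C)C(=O)/[NH+:2]=[C-:8]/[H].C=[CH2:9]`

A hydrogen, a formal negative charge and a double bond to N2 sit on C8 in the reaction `[H]/N=C(\C)C(=O)/[NH+:2]=[C-:8]/[H].C=[CH2:9]>>[H]/N=C(\C)C(=O)[NH:2][CH2:8][CH:9]=C`. What is called its class here: steps of two public data sets, computed anew, whose bonds form, break and change in order between the same elements and in the same pattern as this one's.

What stands around N2? This atom carries the formal positive charge, one hydrogen of its own and, besides C8, a carbonyl carbon. That carbonyl carbon is bonded in turn to the carbon of an imine group. The imine carbon bears a methyl group, and the imine nitrogen bears one hydrogen. These atoms beyond N2 carry no labels, and the bonds among them stay as drawn on both sides of the arrow.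

What is the partner? It is ethene, two carbons joined by a double bond, with two hydrogens on each carbon. C9 is one of these carbons, and H9 is one of the two hydrogens on C9. The other carbon carries no label, and its double bond to C9 stands on both sides of the arrow.

Which bonds change? H9 moves from C9 to C8: C9-H9 breaks and C8-H9 forms. C8-C9 forms as well, the new bond between the two molecules. C8-N2 drops to a single bond. Neither formal charge remains as drawn.

What shape does the saddle point have? There, three of the four named atoms, C8, C9 and H9, form a ring, and C8-N2 lies outside it.

What is new in the product `[H]/N=C(\C)C(=O)[NH:2][CH2:8][CH:9]=C`? It is an amide with an allyl group on N2. C8 now bears two hydrogens, C9 and N2, and C9 bears one hydrogen.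

Both barriers are electronic energies in the gas phase, counted from the separated molecules, on geometries from B3LYP-D3(BJ)/def2-SVP. +0.9 kcal/mol: by so much this step's barrier moves from M06-2X/def2-TZVP, 14.3 kcal/mol, to ωB97M-V/def2-TZVP, 15.2 kcal/mol. Its class, 48 steps computed alike, has a median of +1.0 kcal/mol for that change, with eight of ten from +0.1 kcal/mol to +1.9 kcal/mol: this step lies inside that span. For a next step of this class computed alike: add the class's median to the barrier at M06-2X/def2-TZVP and allow for 0.9 kcal/mol: in eight of ten or more of these steps the sum lay that near the barrier at ωB97M-V/def2-TZVP. For this step too the sum came within the allowance: 15.3 kcal/mol, 0.1 kcal/mol from its barrier at ωB97M-V/def2-TZVP; taken as it is, the barrier at M06-2X/def2-TZVP misses that at ωB97M-V/def2-TZVP by 0.9 kcal/mol; this step is one of the 48 steps counted.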